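Where does the transition state lie when this ylide closes to a ring?

Let us begin at the reactant end of the path, with the open-chain ylide on the left of this reaction: `C[C:4](=[CH2:9])[C-:5](c1c(F)c(F)c(F)c(F)c1F)[N+:3](C)=[CH2:2]>>C[C:4]1=[C:5](c2c(F)c(F)c(F)c(F)c2F)[N:3](C)[CH2:2][CH2:9]1`.

As drawn, from left to right, this step is a 1,5-electrocyclisation of a C-vinyl azomethine ylide.

One convention for what comes: charges are IAO charges and bond orders are Wiberg bond orders in the IAO basis.

Now read the left side atom by atom. N3 carries the formal plus charge, a methyl group, and a double bond to the methylene end C2. N3 is also bonded to C5. C5 carries the formal minus charge and holds the pentafluorophenyl ring, with its five fluorine atoms. C5 is bonded to C4, and C4 holds a methyl group and a double bond to the second methylene end, C9. So the chain runs C2, N3, C5, C4, C9, with a methylene end at each terminus.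

On the right side the formal charges are gone. C2 and C9 are bonded to each other, so a five-membered ring closes, made of N3, C2, C9, C4 and C5. The methyl groups and the pentafluorophenyl ring stay on the atoms that held them on the left.

C2-C9 is the new bond. As drawn, N3-C2 drops to a single bond, C4-C9 drops to a single bond, and C5-C4 rises to a double bond.

To follow the energy we need one more agreement. Here the level is B3LYP-D3(BJ)/def2-SVP in the gas phase, energies are told in electronic energy and a barrier is measured from the minimum at the reactant end of the path, save where something else is named.

Now keep your eye on the two methylene ends, C2 and C9. At 1% of the stretch of the path in which the bonds change, the electronic energy at B3LYP-D3(BJ)/def2-SVP in the gas phase is 4.7 kcal/mol above the minimum at the reactant end of the path, with C2-C9 at 2.80 Å (bond order 0.19).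

Along the path the bonds change in one stage.

Where does the transition state lie? The transition state is reached at 34% of the stretch of the path in which the bonds change.

How high is that point? The calculation finds a barrier of 9.0 kcal/mol above the minimum at the reactant end of the path, in electronic energy at B3LYP-D3(BJ)/def2-SVP in the gas phase. Right beside it stands a barrier of 8.4 kcal/mol above the minimum at the reactant end of the path, in electronic energy at ωB97M-V/def2-TZVP//B3LYP-D3(BJ)/def2-SVP in the gas phase.

How far has the bond change come at the transition state? Judged by how far the bond change has come at the transition state, 31% (under 40% early, over 60% late), the transition state is early; the per cent of the stretch says where it lies on the way, which is another measure.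

And where on the stretch does the new bond C2-C9 reach the middle of its change? C2-C9 reaches half of its change at 48% of the stretch of the path in which the bonds change.

Now look again at C2 and C9, on the other side of the transition state. At 96% of the stretch of the path in which the bonds change, the electronic energy at B3LYP-D3(BJ)/def2-SVP in the gas phase is 26.2 kcal/mol below the minimum at the reactant end of the path, with C2-C9 at 1.73 Å (bond order 0.95).

At 96% of that stretch the path is not yet at its end: the energy there lies 16.9 kcal/mol above the minimum at the product end of the path. For the step as a whole, the calculation has a reaction energy that comes to -43.1 kcal/mol between the minima at the two ends of the path, in electronic energy at B3LYP-D3(BJ)/def2-SVP in the gas phase.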